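Let us put the step on the board: `C(C)(OC[C@H](CNC(C)(C)C)O)([CH:2]=[CH2:9])C.C1C(CCCC1)[C:8]#[N+:3][O-:6]>>C(C)([C@H:2]1[O:6][N:3]=[C:8]([CH2:9]1)C1CCCCC1)(OC[C@H](CNC(C)(C)C)O)C`.

The forecaster reasoned that C2 would be the harder end of the alkene because of the quaternary carbon beside it and that carbon's ether oxygen. The forecaster was shown the structures, the changing bonds, the method and what was asked, and no number. Let us stay with its thinking for a while. It thought that the ether oxygen should deactivate C2 slightly through its inductive pull. The forecaster expected the alkene to be otherwise unactivated. It reasoned that the transition state should therefore be asynchronous, with C9-C8 the shorter of the two forming bonds. The forecaster argued that the substituent beside C2 should keep O6 further off. It thought that the bond to oxygen would be naturally looser at this stage.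

For the barrier, the forecaster pictured the two partners bound in a real energy well. It assumed that the hydroxyl group and the amine could bind the strongly polar oxygen of the nitrile oxide. The forecaster reasoned that some of this binding would be lost at the saddle point, since O6 would have to turn toward C2. It expected that loss to raise the barrier counted from the bound partners, and it judged that the substituent beside C2 should add slightly more.

Now we leave the forecast and read the board ourselves. The substrate carries the alkene C9-C2 at the end of its chain, next to a carbon with two methyl groups and the ether oxygen. The cyclohexyl nitrile oxide holds C8, N3 and O6 in a chain of three atoms, with the cyclohexyl group on C8. The new bonds are C9-C8 and C2-O6. The drawn product carries a five-membered ring.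

This is a cycloaddition of a nitrile oxide to a terminal alkene.

Turning to the calculation, values are gas-phase electronic energy, counted from the complex of the two partners.

Behind the coordinates and energies stands a neural network potential, OrbMol v2. The potential was built to copy ωB97M-V with def2-TZVPD. Energies and geometries both carry a correction from a small network trained on related steps at the potential's target DFT level.

We begin at the transition state, on the methylene end of the alkene, where the optimised structure has C9-C8 measuring 2.19 Å in the transition state. The forecast of 2.21 Å for C9-C8 ended up 0.02 Å too long. Over at the oxygen end we find C2-O6 of length 2.26 Å in the transition structure. The forecast of 2.40 Å for C2-O6 proved 0.14 Å too long.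

Next we want bond orders, and GFN2-xTB gave both the charges and the Wiberg bond orders. The two new bonds show a C9-C8 bond order of 0.26 at the transition state and a C2-O6 bond order of 0.19. Within the partners we read a C9-C2 bond order of 1.70, a C8-N3 bond order of 2.11 and an N3-O6 bond order of 1.36.

Let us look across at the other side of the board. The ring of the product has C9-C8 of length 1.50 Å at the path's product end and C2-O6 measuring 1.44 Å in the path's last minimum.

Now the energies. Over the whole step the calculation shows a reaction energy of -44.8 kcal/mol from the first minimum to the last. For the height of the saddle point we read a barrier that comes to 16.8 kcal/mol. The blind forecast of 16.0 kcal/mol for the barrier proved 0.8 kcal/mol too low. Only one starting arrangement and conformer of the partners was followed.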